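What can be read off the drawings before any number is asked for? The alcohol `C#[C:1][CH:2](C)[OH:7]` carries on C2 a methyl group, a hydrogen, the hydroxyl group of O7 and H7, and the ethynyl group that begins at C1. Its partner `N=[C:5]=[O:9]` has a central carbon C5 set between a nitrogen and the oxygen O9. The products are `C[CH:2]=[O:7]` and `[H]/N=[C:5](/[OH:9])[C:1]#C`. Comparing the two sides gives the list of changes. C1-C5 forms and H7-O9 forms. C2-C1 breaks and O7-H7 breaks. C2-O7 rises to a double bond, and C5-O9 drops to a single bond. The reacting atoms C1, C2, O7, H7, O9 and C5 make up a ring of six atoms at the transition state.

What would a reader of these drawings alone say? The forecaster reasoned that a carbon group has to migrate here, so that a carbon-carbon bond is broken and another made in one event, and it expected a high barrier on that ground. The forecaster thought that the ethynyl group should be a good migrating group and that C5 should be a strong electrophile, which would ease the cost somewhat. On the sequence, the forecaster argued that the light hydrogen would move to O9 first. That shift was expected to build alkoxide character on O7 and to push C2-C1 apart, and only then should C1 swing onto C5. The forecaster pictured a saddle point about midway, and it expected two distinguishable stages through that single saddle point.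

Two conventions have to be fixed before any of this can be tested. For the bonds, by bond order is meant the Wiberg bond order in the IAO basis. For the energies, what follows is electronic energy at B3LYP-D3(BJ)/def2-SVP in the gas phase wherever nothing else is named, with each barrier counted from the complex of the two partners.

Where do the four bonds stand at a point on the reactant side of the path, and what has been paid there? In the calculation, at 24% of the stretch of the path in which the bonds change the electronic energy at B3LYP-D3(BJ)/def2-SVP in the gas phase is 33.3 kcal/mol above the complex of the two partners, with C1-C5 at 2.00 Å (bond order 0.27), H7-O9 at 1.62 Å (0.11), C2-C1 at 1.56 Å (0.91), O7-H7 at 0.98 Å (0.75).

The next thing to look at is the top of the profile, with the same four bonds. Here at 57% of that stretch the energy is 50.2 kcal/mol, with C1-C5 at 1.64 Å (bond order 0.74), H7-O9 at 1.33 Å (0.32), C2-C1 at 1.86 Å (0.52), O7-H7 at 1.09 Å (0.54). Is this point the saddle itself? Yes: the transition state lies at 57% of the stretch of the path in which the bonds change. Its place on the path is thereby settled, and the blind forecast that the transition state would be central holds: judged by how far the bond changes have come, the transition state is central.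

Which bond has come furthest there? The computed bond orders say that at the transition state, H7-O9 is less advanced than C1-C5, and at the transition state, C1-C5 is further along than C2-C1. And the two bonds of the hydrogen? For these, at the transition state, O7-H7 and H7-O9 are about equally far along.

A sceptic wants the sequence over the whole path as well as at one point. For the new carbon-carbon bond, C1-C5 is half changed at 41% of the stretch of the path in which the bonds change. For the hydrogen's new bond, H7-O9 is half changed at 61% of that stretch. As to the sequence, the blind forecast that H7-O9 would change before C1-C5 along the path does not hold: along the path H7-O9 lags behind C1-C5. What of the bond that is given up at C2? Along the path C2-C1 and H7-O9 change together. On the number of stages, the blind forecast that the path would run in two stages does not hold: the path has a single stage.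

How high is the top? The path's own level yields a barrier in electronic energy above the complex of the two partners at B3LYP-D3(BJ)/def2-SVP in the gas phase that comes to 50.2 kcal/mol. Does a second functional on the same geometries give another height? It gives a barrier in electronic energy above the complex of the two partners at ωB97M-V/def2-TZVP//B3LYP-D3(BJ)/def2-SVP in the gas phase that comes to 57.7 kcal/mol. The blind forecast of 38.0 kcal/mol for the barrier in electronic energy above the complex of the two partners at B3LYP-D3(BJ)/def2-SVP in the gas phase came out 12.2 kcal/mol too low.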